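`COC[N+:1](=[CH2:6])[B-:5](F)(F)[CH2:9]/[CH:4]=[CH:2]/C`

How high is the barrier of the step below, and which of its several correct values belongs to which kind of energy and which starting point?

The ring of atoms in which the bonds change runs through C2, C4, C9, B5, N1 and C6 and back to C2 in `COC[N+:1](=[CH2:6])[B-:5](F)(F)[CH2:9]/[CH:4]=[CH:2]/C>>COC[N:1]([CH2:6][C@H:2](C)[CH:4]=[CH2:9])[B:5](F)F`. As drawn, from left to right, this step is a transfer of the allyl group from boron to the imine carbon within the adduct of an allylborane with an imine, over a ring of six, giving an aminoborane. At the transition state these reacting atoms form a ring of six, in a boat. As drawn, C2-C6 forms and C9-B5 breaks. C4-C9 rises to a double bond, while C2-C4 drops to a single bond and N1-C6 drops to a single bond. The formal charges on N1 and B5 of the reactant are gone in the product.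

Three questions stay open. How high does the saddle point stand in bare electronic energy? What happens to that figure as further terms enter, one kind of energy at a time? And does the place where the count starts alter it?

To fix the terms, unless the sentence names something else, read every energy as electronic energy at ωB97M-V/def2-TZVP on geometries from B3LYP-D3(BJ)/def2-SVP in the gas phase and every barrier as measured from the reactant at its lowest located minimum. The bare climb comes out as a 13.5 kcal/mol barrier in electronic energy above the reactant at its lowest located minimum at ωB97M-V/def2-TZVP//B3LYP-D3(BJ)/def2-SVP in the gas phase. Zero-point energy is the next kind, with a 13.8 kcal/mol barrier in electronic energy with zero-point energy above the reactant at its lowest located minimum at ωB97M-V/def2-TZVP//B3LYP-D3(BJ)/def2-SVP in the gas phase. At B3LYP-D3(BJ)/def2-SVP in the gas phase, electronic energy with zero-point energy in place of electronic energy moves the barrier, counted from the reactant at its lowest located minimum, by 0.3 kcal/mol: the two values count as about the same.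

The enthalpy of activation is the heat taken up at constant pressure in going from the reactant to the transition state. For this step the value is a 12.9 kcal/mol barrier in enthalpy above the reactant at its lowest located minimum at ωB97M-V/def2-TZVP//B3LYP-D3(BJ)/def2-SVP in the gas phase. At B3LYP-D3(BJ)/def2-SVP in the gas phase, enthalpy in place of electronic energy moves the barrier, counted from the reactant at its lowest located minimum, by 0.6 kcal/mol: the two values count as about the same.

Free energy comes next, at a 15.9 kcal/mol barrier in free energy (harmonic, 1 atm) above the reactant at its lowest located minimum at ωB97M-V/def2-TZVP//B3LYP-D3(BJ)/def2-SVP in the gas phase. At B3LYP-D3(BJ)/def2-SVP in the gas phase, free energy (harmonic, 1 atm) in place of electronic energy raises the barrier, counted from the reactant at its lowest located minimum, by 2.4 kcal/mol. The treatment of the low modes is the next choice, and it yields a 15.1 kcal/mol barrier in free energy (low modes after Grimme, 1 atm) above the reactant at its lowest located minimum at ωB97M-V/def2-TZVP//B3LYP-D3(BJ)/def2-SVP in the gas phase. At B3LYP-D3(BJ)/def2-SVP in the gas phase, free energy (low modes after Grimme, 1 atm) in place of electronic energy raises the barrier, counted from the reactant at its lowest located minimum, by 1.6 kcal/mol. The standard state is the final choice, and the computed values are a 15.9 kcal/mol barrier in free energy (harmonic, 1 M) above the reactant at its lowest located minimum at ωB97M-V/def2-TZVP//B3LYP-D3(BJ)/def2-SVP in the gas phase and a 15.1 kcal/mol barrier in free energy (low modes after Grimme, 1 M) above the reactant at its lowest located minimum at ωB97M-V/def2-TZVP//B3LYP-D3(BJ)/def2-SVP in the gas phase.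

The starting point remains. The reactant is one molecule as drawn, and the minimum at the reactant end of the path is a starting point of its own. Counted from there, the calculation finds a 13.5 kcal/mol barrier in electronic energy above the minimum at the reactant end of the path at ωB97M-V/def2-TZVP//B3LYP-D3(BJ)/def2-SVP in the gas phase.

Where does the step lead? The step has a reaction energy of -28.1 kcal/mol in electronic energy between the minima at the two ends of the path at ωB97M-V/def2-TZVP//B3LYP-D3(BJ)/def2-SVP in the gas phase. The step shows a reaction energy of -26.4 kcal/mol in electronic energy between the minima at the two ends of the path at B3LYP-D3(BJ)/def2-SVP in the gas phase.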